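`O=CC[C@@H]1[NH:1][C@@H:4]1[CH3:3]`

Look at the three atoms in which everything changes: N1, C4 and the methyl carbon C3, which form a ring of three at the saddle point. Here is the whole step: `O=CC[C@@H]1[NH:1][C@@H:4]1[CH3:3]>>O=CC[C@@H]1[NH+:1]([CH3:3])[CH-:4]1`. In the reactant `[CH3:3][C@H:4]1[NH:1][C@H]1CC=O`, N1 and C4 are neighbours in a three-membered ring of their own, and C3 hangs on C4 as a methyl group. The third ring atom carries a methylene group with an aldehyde behind it; it keeps all its bonds. In the product `[CH3:3][NH+:1]1[CH-:4][C@@H]1CC=O` the methyl group stands on N1.

What has to change? Two bonds. C3-C4 breaks, and C3-N1 forms. Now read the formal charges as drawn. N1 in the product has four bonds and a plus sign, and C4 is left with a minus sign. So a neutral molecule is set beside an isomer with two opposite charges on neighbouring ring atoms.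

That leaves you with questions. Where does the methyl carbon stand at the saddle point? How high is the barrier for such a shift?

Take the geometry at once. The calculation gives a C3-C4 distance of 1.50 Å in the reactant as the data set optimised it, and it gives a C3-N1 distance of 1.46 Å in the product as the data set optimised it. Between these two pictures, the saddle point shows 1.78 Å for C3-N1 and 1.95 Å for C3-C4 at the transition state.

Distances alone do not tell you how much bonding is left, so turn to bond orders; the charges are IAO charges and the bond orders are of Wiberg's kind, in the IAO basis, at B3LYP-D3(BJ)/def2-SVP on the data set's geometries. The calculation gives a C3-N1 bond order of 0.54 at the transition state and a C3-C4 bond order of 0.47. Which of the two has come further? At the transition state, C3-C4 and C3-N1 are about equally far along. And which side does the saddle point look like? By the calculation, this is a central transition state.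

Does the minus sign on C4 already show? The calculation puts -0.01 e on C4 in the reactant as the data set optimised it, and then -0.30 e on C4 at the transition state.

Now the energies, and a word on the convention: energies are given in enthalpy at ωB97X-D3/def2-TZVP in the gas phase, unless something else is named, and a barrier is counted from the reactant as the data set optimised it. The energies at ωB97X-D3/def2-TZVP are those of the data set of Grambow, Pattanaik and Green; the set checked that the motion of the imaginary mode fits the bonds that change and reports no path followed down from the saddle point; bond orders, charges and any energy named at B3LYP-D3(BJ)/def2-SVP are ours, on the data set's geometries. How high is the climb? The calculation gives a 108.3 kcal/mol barrier in enthalpy at ωB97X-D3/def2-TZVP in the gas phase (above the reactant as the data set optimised it). How do the two sides compare? The calculation gives a reaction energy of 59.0 kcal/mol in enthalpy at ωB97X-D3/def2-TZVP in the gas phase (between the two sides as the data set optimised them). And the way back, with the methyl group returned to C4? For that the calculation gives a reverse barrier of 49.2 kcal/mol in enthalpy at ωB97X-D3/def2-TZVP in the gas phase (above the product as the data set optimised it).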